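Start with the two ketenes as drawn, `CC(=O)OC[C:6](=[C:5]=[O:7])[C:4](C)=[O:2]` and `C[C:4](=[O:2])[C:6](=[C:5]=[O:7])c1ncco1`. Each has the ketene carbon C5 and the acetyl carbon C4 on the central carbon C6, and the third group on C6 is the one change: acetoxymethyl in the first, oxazol-2-yl in the second. The partner in both is cyclobutanone, `[O:8]=[C:1]1CCC1`. Two bonds form, O2-C1 and C5-O8. O2-C4, C6-C5 and C1-O8 each drop to a single bond, while C4-C6 rises to a double bond. The products are `CC(=O)OC[C:6]1=[C:4](C)[O:2][C:1]2(CCC2)[O:8][C:5]1=[O:7]` and `C[C:4]1=[C:6](c2ncco2)[C:5](=[O:7])[O:8][C:1]2(CCC2)[O:2]1`, each with a six-membered ring that shares one carbon with the cyclobutane. The varied group sits on C6. C6 forms neither new bond, but it stands next to C5 and C4.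

The forecaster reasoned that the flat oxazol-2-yl ring would conjugate with the ketene and lower the energy of the starting material. It reasoned that this conjugation would fade at the transition state, and that the barrier would go up as a result. The ring was also expected to pull density from O2 and weaken its attack on C1. The forecaster judged that an acetoxymethyl group would leave the ketene roughly as reactive as a plain alkyl-substituted one. The forecaster concluded that the acetoxymethyl member would have the lower barrier, and that the oxazol-2-yl member would lie above it by a definite gap.

Barriers are counted from the separated molecules; unless something else is named they are given in electronic energy, in the gas phase, at ωB97M-V/def2-TZVP//B3LYP-D3(BJ)/def2-SVP. The blind forecast that the acetoxymethyl member would have the lower barrier does not hold: the barrier in electronic energy above the separated molecules at ωB97M-V/def2-TZVP//B3LYP-D3(BJ)/def2-SVP in the gas phase for the acetoxymethyl member, 5.6 kcal/mol, is higher than that for the oxazol-2-yl member, 3.8 kcal/mol. On the size of the gap, the blind forecast of 2.5 kcal/mol for the gap by which the acetoxymethyl member would lie below the other, both barriers taken in electronic energy above the separated molecules at ωB97M-V/def2-TZVP//B3LYP-D3(BJ)/def2-SVP in the gas phase, came out 4.3 kcal/mol too large. Going from one group to the other, the barrier in electronic energy above the separated molecules at ωB97M-V/def2-TZVP//B3LYP-D3(BJ)/def2-SVP in the gas phase of the acetoxymethyl member lies 1.8 kcal/mol above that of the oxazol-2-yl member.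

Now to the transition states themselves. Bond orders are Wiberg bond orders in the IAO basis, at B3LYP-D3(BJ)/def2-SVP. For the two new bonds, O2-C1 and C5-O8, the two members are about the same in the mean share of their change in bond order that the two forming bonds have made, the share of its change in bond order that O2-C1 has made, the share of its change in bond order that C5-O8 has made and the synchronicity, all at the transition state. Within that pair, C5-O8 is further along than O2-C1 at the transition state of the oxazol-2-yl member. As for the position along the path, the transition state is early in both members. Where the step ends, the reaction energy in electronic energy between the separate, relaxed molecules of the two sides at ωB97M-V/def2-TZVP//B3LYP-D3(BJ)/def2-SVP in the gas phase for the oxazol-2-yl member, -28.9 kcal/mol, and that for the acetoxymethyl member, -29.9 kcal/mol, are about the same. Beside all this stands a second pair of barriers: the barrier in electronic energy above the separated molecules at B3LYP-D3(BJ)/def2-SVP in the gas phase for the acetoxymethyl member, 1.4 kcal/mol, is higher than that for the oxazol-2-yl member, -0.7 kcal/mol.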